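`O=[c:7]1[o:4][c:6](C(F)F)[n:9][s:3]1`

Which groups sit on the atoms that have to move? The ring of the reactant has five members. C7 carries the carbonyl oxygen and is bonded to O4 and S3. C6 carries the difluoromethyl group and is bonded to O4 and N9. The reaction as drawn is `O=[c:7]1[o:4][c:6](C(F)F)[n:9][s:3]1>>O=[C:7]=[O:4].FC(F)[C:6]#[N+:9][S-:3]`. The step drawn here, read from left to right, is a loss of carbon dioxide from a 1,3,4-oxathiazol-2-one to a nitrile sulfide. C6-O4 and S3-C7 break, and a sceptic first asks what that costs and where it ends.

From the structures alone, one would expect a contest. The forecaster reasoned that a very stable carbon dioxide would be paid for by turning a stabilised ring into a high-energy nitrile sulfide. It expected these two effects to nearly cancel and the reaction to be uphill in electronic energy. The forecaster reasoned that the difluoromethyl group on C6 would raise the barrier and the reaction energy a little. The forecaster argued that losing the ring's stabilisation and breaking two bonds at once would fix the height of the barrier.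

Before any value can mean something, its terms have to be known: unless something else is named, an energy here is an electronic energy at ωB97M-V/def2-TZVP on geometries from B3LYP-D3(BJ)/def2-SVP in the gas phase, and a barrier is counted from the reactant at its lowest located minimum. The saddle point then stands at a barrier of 47.8 kcal/mol in electronic energy above the reactant at its lowest located minimum at ωB97M-V/def2-TZVP//B3LYP-D3(BJ)/def2-SVP in the gas phase. As to the height of this climb, the blind forecast of 35.0 kcal/mol for the barrier in electronic energy above the reactant at its lowest located minimum at ωB97M-V/def2-TZVP//B3LYP-D3(BJ)/def2-SVP in the gas phase lies 12.8 kcal/mol under the calculated value.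

Is that bare number the one to quote? What does vibration do to it? The next entry is a barrier of 45.6 kcal/mol in electronic energy with zero-point energy above the reactant at its lowest located minimum at ωB97M-V/def2-TZVP//B3LYP-D3(BJ)/def2-SVP in the gas phase. The enthalpy of activation is the heat content of the saddle point minus that of the reactant, with the zero-point and thermal energies of both included. For this step the calculation has a barrier of 46.2 kcal/mol in enthalpy above the reactant at its lowest located minimum at ωB97M-V/def2-TZVP//B3LYP-D3(BJ)/def2-SVP in the gas phase.

Free energy leaves two choices open, the low modes and the standard state. The harmonic treatment brings a barrier of 43.7 kcal/mol in free energy (harmonic, 1 atm) above the reactant at its lowest located minimum at ωB97M-V/def2-TZVP//B3LYP-D3(BJ)/def2-SVP in the gas phase. At the other standard state there stands a barrier of 43.7 kcal/mol in free energy (harmonic, 1 M) above the reactant at its lowest located minimum at ωB97M-V/def2-TZVP//B3LYP-D3(BJ)/def2-SVP in the gas phase. Handling the low modes after Grimme yields a barrier of 44.4 kcal/mol in free energy (low modes after Grimme, 1 atm) above the reactant at its lowest located minimum at ωB97M-V/def2-TZVP//B3LYP-D3(BJ)/def2-SVP in the gas phase. That treatment at the other standard state yields a barrier of 44.4 kcal/mol in free energy (low modes after Grimme, 1 M) above the reactant at its lowest located minimum at ωB97M-V/def2-TZVP//B3LYP-D3(BJ)/def2-SVP in the gas phase.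

How much depends on the method? Keeping the structures of the saddle point and of the minima on both sides as B3LYP-D3(BJ)/def2-SVP gave them, the barrier in electronic energy above the reactant at its lowest located minimum in the gas phase is 39.0 kcal/mol at B3LYP-D3(BJ)/def2-SVP, 47.2 kcal/mol at M06-2X/6-31G(d), 47.3 kcal/mol at ωB97X-D/def2-TZVP and 47.8 kcal/mol at ωB97M-V/def2-TZVP. Taking the first of the two comparisons, in electronic energy in the gas phase, the change from B3LYP-D3(BJ)/def2-SVP to M06-2X/6-31G(d)//B3LYP-D3(BJ)/def2-SVP raises the barrier, counted from the reactant at its lowest located minimum, by 8.2 kcal/mol. For the second, in electronic energy in the gas phase, the change from B3LYP-D3(BJ)/def2-SVP to ωB97X-D/def2-TZVP//B3LYP-D3(BJ)/def2-SVP raises the barrier, counted from the reactant at its lowest located minimum, by 8.3 kcal/mol.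

What does a surrounding continuum do? For the first model of acetonitrile, going from the gas phase to a conductor-like polarizable continuum model of acetonitrile at B3LYP-D3(BJ)/def2-SVP, in electronic energy, moves the barrier, counted from the reactant at its lowest located minimum, by 0.5 kcal/mol, which counts as about the same. With the second, going from the gas phase to the SMD (solvation model based on density) continuum model of acetonitrile at B3LYP-D3(BJ)/def2-SVP, in electronic energy, moves the barrier, counted from the reactant at its lowest located minimum, by 0.1 kcal/mol, which counts as about the same. Turning to toluene, going from the gas phase to a conductor-like polarizable continuum model of toluene at B3LYP-D3(BJ)/def2-SVP, in electronic energy, moves the barrier, counted from the reactant at its lowest located minimum, by 0.3 kcal/mol, which counts as about the same. Finally, going from the gas phase to the SMD (solvation model based on density) continuum model of toluene at B3LYP-D3(BJ)/def2-SVP, in electronic energy, moves the barrier, counted from the reactant at its lowest located minimum, by 0.1 kcal/mol, which counts as about the same.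

Where does the step lead? The path closes with a 20.1 kcal/mol reaction energy in electronic energy between the minima at the two ends of the path at ωB97M-V/def2-TZVP//B3LYP-D3(BJ)/def2-SVP in the gas phase. Its two ends also show a 10.4 kcal/mol reaction energy in electronic energy between the minima at the two ends of the path at B3LYP-D3(BJ)/def2-SVP in the gas phase. The products apart come to a 25.2 kcal/mol reaction energy in electronic energy between the separate, relaxed molecules of the two sides at ωB97M-V/def2-TZVP//B3LYP-D3(BJ)/def2-SVP in the gas phase. The blind forecast of 6.0 kcal/mol for the reaction energy in electronic energy between the separate, relaxed molecules of the two sides at ωB97M-V/def2-TZVP//B3LYP-D3(BJ)/def2-SVP in the gas phase lies 19.2 kcal/mol under the calculated value.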